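`CC[O:6][CH2:2][CH:1]1C[CH2:5]1`

Bonds to make and break: C2-C5, O6-C1, C1-C5, O6-C2, all in `CC[O:6][CH2:2][CH:1]1C[CH2:5]1>>CC[O:6][CH:1]1C[CH2:5][CH2:2]1`. The class of this step gathers steps that start from one molecule, drawn from two public data sets and recomputed at one level, in each of which, as here, a carbon-carbon bond forms, a carbon-oxygen bond forms, a carbon-carbon bond breaks and a carbon-oxygen bond breaks. Of a structure only the changing bonds, and which of them have an atom in common, decide on membership; 10 non-hydrogen atoms is the largest member's size.

The reactant is a neutral ether with no formal charges. O6 carries an ethyl group on one side and the methylene carbon C2 on the other. C2 is bonded to C1, a carbon of a three-membered ring. The ring consists of C1, C5 and one unlabelled methylene carbon; C1 bears one hydrogen, and C5 bears two. Now the changes, oxygen end and ring end in turn. O6-C2 breaks and O6-C1 forms, which hands the ethoxy group from the methylene carbon to the ring carbon. C1-C5 breaks, which opens the three-membered ring, and C2-C5 forms. At the saddle point the reacting atoms C1, C2, C5 and O6 form a ring of four atoms. The product is again an ether, with a new four-membered carbon ring made of C1, C2, C5 and the unlabelled methylene carbon. C1 now bears the ethoxy group and one hydrogen, and C2 and C5 bear two hydrogens each.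

The two barriers told here count from the minimum at the reactant end of the path; in this class one molecule passes through the saddle point; all at B3LYP-D3(BJ)/def2-SVP in the gas phase, the geometries and harmonic frequencies too. To the electronic barrier is added the change in zero-point energy, the energy that a molecule's vibrations keep even at absolute zero. This step's barrier: 88.9 kcal/mol in electronic energy, 84.8 kcal/mol with zero-point energy; the correction is -4.1 kcal/mol. Among 92 steps of this class the correction runs from -5.2 kcal/mol to -3.1 kcal/mol in four cases of five, with -4.3 kcal/mol as its median; the step told here lies inside that range. To estimate a further step of this class, take 4.3 kcal/mol off its electronic barrier and expect to be within 1.2 kcal/mol, as for at least four in five counted steps. The rule's answer for this step is 84.6 kcal/mol, the calculated barrier 84.8 kcal/mol; they part by 0.2 kcal/mol: inside the margin.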